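On seeing `[H]/N=C\[C:7]1([CH3:8])/[C:2](=N/[H])[CH2:9]1` beside `[H]/N=C\[C:7](/[C:2](=N/[H])[CH3:8])=[CH2:9]`, the forecaster thought of a three-membered ring that opens while a methyl group shifts from one carbon to its neighbour. The drawn structures show the changes. In the reactant C7, C2 and C9 make up the ring, C7 bears the methyl carbon C8 and an imine side chain, and C2 is itself an imine carbon. Between reactant and product C2-C9 breaks, C8-C7 breaks and C8-C2 forms. In the product C9 is a terminal methylene carbon, doubly bonded to C7. The reacting atoms C8, C7, C9 and C2 form a ring of four atoms at the saddle point.

The forecaster reasoned that C2 would be a good receiving site for the methyl group, since the nitrogen lone pair should relieve the electron deficiency that it pictured at C2. It reasoned that the second imine group should take up the electron richness expected at C7 when the methyl group leaves. The forecaster concluded that the two imine groups should bring the barrier below that of a shift in a saturated ring. The forecaster argued that a methyl group would be a poor migrating group, and that the ring bond should be close to broken before the methyl carbon could reach C2. C2-C9 was therefore expected to be well stretched at the transition state, and C8-C2 was expected to be long there. The forecaster judged that a strongly energy-releasing step with a reluctant migration should have a central transition state.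

Now the geometry of the saddle point. The calculation gives C8-C2 at 2.13 Å and C8-C7 at 1.90 Å and C2-C9 at 2.47 Å at the transition state. For what follows, by bond order is meant the Wiberg bond order in the IAO basis, by charge the IAO charge, at B3LYP-D3(BJ)/def2-SVP on the data set's geometries. The calculation gives C2-C9 with a bond order of 0.22 at the transition state, C8-C7 with a bond order of 0.50 and C8-C2 with a bond order of 0.33. The bond that becomes the methylene double bond appears as C7-C9 with a bond order of 1.32. On how much of each change is done: C2-C9 stands at 78% of its change in bond order, and C8-C2 stands at 32% of its change in bond order. For the methyl carbon's old bond, C8-C7 stands at 50% of its change in bond order. Over all of them, on average the three forming and breaking bonds stand at 53% of their change in bond order. The charges give C2 with a charge of 0.25 e and C9 with a charge of -0.54 e.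

The next question is how high the saddle point stands. On the convention: unless something else is named, an energy here is an electronic energy at B3LYP-D3/TZVP in the gas phase, and a barrier is counted from the reactant as the data set optimised it on its own. The saddle point and the energies, at B3LYP-D3/TZVP, come from the RGD1 data set, which assigned the saddle point to this reaction with a trained classifier and reports no path followed from it at a DFT level; ours, on the data set's geometries, are the bond orders and charges, at B3LYP-D3(BJ)/def2-SVP. The calculation gives a barrier in electronic energy at B3LYP-D3/TZVP in the gas phase (above the reactant as the data set optimised it on its own) that comes to 77.9 kcal/mol. For the two sides it gives a reaction energy of -20.3 kcal/mol in electronic energy at B3LYP-D3/TZVP in the gas phase (between the molecules of the two sides, each as the data set optimised it on its own). For the way back it gives a 98.2 kcal/mol reverse barrier in electronic energy at B3LYP-D3/TZVP in the gas phase (above the product as the data set optimised it on its own).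

The verdicts come item by item. On the barrier: the blind forecast of 38.0 kcal/mol for the barrier in electronic energy at B3LYP-D3/TZVP in the gas phase (above the reactant as the data set optimised it on its own) was 39.9 kcal/mol too low. On the forming bond: the blind forecast of 2.05 Å for C8-C2 at the transition state was 0.08 Å too short, which counts as a hit. On the ring bond that breaks: the forecast of 2.15 Å for C2-C9 was 0.32 Å too short. On the position of the transition state: the blind forecast that the transition state would be central holds: this is a central transition state.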